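`C[C:5](C)(C)[C:8](=O)[NH:6][CH:9]=O`

The ring in which the bonds change, at the saddle point, is made up of the four reacting atoms C5, C8, N6 and C9 of the reaction `C[C:5](C)(C)[C:8](=O)[NH:6][CH:9]=O>>C[C:5](C)(C)[CH:9]=O.O=[C:8]=[NH:6]`. The steps of one class all share one pattern of changing bonds between the same elements; in this step a carbon-carbon bond forms, a carbon-carbon bond breaks, a carbon-nitrogen bond breaks and a carbon-nitrogen single bond becomes a double bond; the members are steps that start from one molecule, taken from two public data sets and computed anew. Membership goes by the changing bonds and by which of them share an atom, not by what else the molecule bears; the largest member has 10 non-hydrogen atoms.

What is the starting molecule? It is an open-chain imide: N6 bears one hydrogen and two carbonyl carbons. C8 is the carbonyl carbon that carries the tert-butyl group, joined through its quaternary carbon C5, which bears three methyl groups. C9 is the formyl carbon, with a hydrogen and a double-bonded oxygen of its own.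

How are the reacting atoms linked in that molecule? They form an open chain that runs C5, C8, N6, C9, and the two ends of this chain, C5 and C9, are unbonded.

Which bonds change? C5-C8 breaks and C5-C9 forms. N6-C9 breaks, and N6-C8 rises to a double bond.

What stands on the product side? There are two molecules. One is an aldehyde, in which C9 now bears the tert-butyl group. The other is isocyanic acid, in which C8 bears double bonds to N6 and to oxygen.

One level throughout, B3LYP-D3(BJ)/def2-SVP, gas phase, geometries and harmonic frequencies included; in this class one molecule passes through the saddle point; each barrier is taken from the minimum at the reactant end of the path. The energy that vibrations keep at absolute zero, the zero-point energy, differs between starting point and saddle point: that difference is added to the electronic barrier. In electronic energy the barrier is 90.4 kcal/mol, with zero-point energy 86.9 kcal/mol: this step's correction comes to -3.5 kcal/mol. 151 of this class's steps give a median correction of -3.2 kcal/mol; their middle four fifths span -4.2 kcal/mol to -2.4 kcal/mol; the step told here lies inside that range. With 3.2 kcal/mol taken off, the electronic barrier met the barrier with zero-point energy within 1.0 kcal/mol in at least four of five counted steps; the same serves for a further step of the class. The rule's answer for this step is 87.2 kcal/mol, the calculated barrier 86.9 kcal/mol; they part by 0.3 kcal/mol: inside the margin.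

How often such an estimate holds was counted on some computed cases of the class; for further cases it may hold less often.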